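`CC(C)C1(C)C[C:9](=[O+:1][O-:6])C1`

Two methylene groups flank the reacting carbon C9 in the step `CC(C)C1(C)C[C:9](=[O+:1][O-:6])C1>>CC(C)C1(C)C[C:9]2(C1)[O:1][O:6]2`. The step drawn here, read from left to right, is a closure of a carbonyl oxide to a dioxirane. On the left stands `CC(C)C1(C)C[C:9](=[O+:1][O-:6])C1`, a cyclobutane whose ring carbon C9 carries the carbonyl oxide unit outside the ring: C9 is double-bonded to O1, which bears a formal positive charge, and O1 is singly bonded to the terminal oxygen O6, which bears a formal negative charge. The fourth ring atom, joined to both methylene groups, carries a methyl group and an isopropyl group. On the right stands `CC(C)C1(C)C[C:9]2(C1)[O:1][O:6]2`, a spiro compound in which C9 belongs to two rings: the four-membered carbocycle and a three-membered ring of C9, O1 and O6. Neither oxygen bears a formal charge there. One new bond appears on the product side: C9-O6 forms and closes the three-membered ring. No bond is gone from the drawing, and C9-O1 drops to a single bond. C9 has three neighbours on the left, the two methylene carbons and O1, and four on the right, where O6 joins them. O6 has one neighbour on the left, O1, and two on the right.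

Both levels are run on one set of geometries, from B3LYP-D3(BJ)/def2-SVP; the comparison is of electronic energies in the gas phase; each reaction energy is taken between the reactant and the product, each at its lowest located minimum. At B3LYP-D3(BJ)/def2-SVP this step's reaction energy is -21.5 kcal/mol; at B3LYP-D3(BJ)/def2-TZVP it is -18.9 kcal/mol: the reaction energy shifts by +2.6 kcal/mol. For this class (32 counted steps), the shift has a median of +2.0 kcal/mol, eight of ten from +1.1 kcal/mol to +2.6 kcal/mol; among those counted, this step lies at the upper end of that span. For a further step in this class, the class's rule gives that step's reaction energy at B3LYP-D3(BJ)/def2-TZVP as the one at B3LYP-D3(BJ)/def2-SVP plus 2.0 kcal/mol, with a margin of 0.9 kcal/mol, that span's farthest reach from its median; that margin is on the change of level alone. Applied to this step, the rule turns -21.5 kcal/mol into -19.5 kcal/mol (plus 2.0 kcal/mol), against -18.9 kcal/mol at B3LYP-D3(BJ)/def2-TZVP; the difference, 0.6 kcal/mol, is inside the margin; if the 2.0 kcal/mol is left out, the gap comes to 2.6 kcal/mol.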